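What does exchanging the (methoxycarbonyl)methyl group for the acetyl(methyl)amino group on the alkyne do to the barrier of its cycloaddition with the azide `C=CN=[N+]=[N-]`?

The first member is drawn as `C=C[N:8]=[N+:3]=[N-:5].COC(=O)CC[C:2]#[CH:9]>>C=C[n:8]1[n:3][n:5][cH:9][c:2]1CCC(=O)OC`, and the second member brings the alkyne `[CH:9]#[C:2]CN(C)C(C)=O` to the same azide. The bonds N8-C2 and N5-C9 form. The product is drawn with a five-membered ring. The vinyl group sits on N8, a hydrogen sits on C9, and C2 carries a chain that starts with a methylene in both members. The change stands on that methylene, one carbon away from C2, and it touches no reacting atom. In the (methoxycarbonyl)methyl member the methylene carries a second methylene and then the ester group. In the acetyl(methyl)amino member it carries the amide nitrogen directly.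

From the structures one would expect two close barriers, since neither chain would be conjugated with the triple bond. The forecaster reasoned that the ester group would pull only weakly on the alkyne and would act like a plain alkyl chain. The forecaster reasoned that the amide nitrogen would reach the triple bond more strongly from its place one carbon away. It expected a slightly more electron-poor alkyne to have a lower empty orbital and a stronger contact with the filled orbital of the azide. A weak contact of the amide oxygen with N3 or the vinyl group might add to this. The forecaster expected the acetyl(methyl)amino member to have the lower barrier, and it guessed a size for the gap.

Energies are given in electronic energy at ωB97M-V/def2-TZVP//B3LYP-D3(BJ)/def2-SVP in the gas phase and a barrier is counted from the separated molecules, unless something else is named. The blind forecast that the acetyl(methyl)amino member would have the lower barrier holds: the barrier in electronic energy above the separated molecules at ωB97M-V/def2-TZVP//B3LYP-D3(BJ)/def2-SVP in the gas phase for the (methoxycarbonyl)methyl member, 19.7 kcal/mol, is higher than that for the acetyl(methyl)amino member, 17.3 kcal/mol. On the size of the difference, the blind forecast of 1.2 kcal/mol for the gap by which the acetyl(methyl)amino member would lie below the other, both barriers taken in electronic energy above the separated molecules at ωB97M-V/def2-TZVP//B3LYP-D3(BJ)/def2-SVP in the gas phase, came out 1.2 kcal/mol too small, which counts as a hit. In the calculation, the barrier in electronic energy above the separated molecules at ωB97M-V/def2-TZVP//B3LYP-D3(BJ)/def2-SVP in the gas phase of the acetyl(methyl)amino member lies 2.4 kcal/mol below that of the (methoxycarbonyl)methyl member.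

Now the two transition states. The bond orders are of Wiberg's kind, in the IAO basis and the charges are IAO charges, at B3LYP-D3(BJ)/def2-SVP. The methylene that carries the change is bonded to C2. The bond to ask about next is N8-C2, then N5-C9, with the atoms around them. The two members are about the same in the share of its change in bond order that N8-C2 has made, the share of its change in bond order that N5-C9 has made, the charge on N8, the charge on N5 and the charge on C9, all at the transition state. The atom bonded to the changed methylene remains: the optimised structures show C2 with a charge of 0.01 e at the transition state of the (methoxycarbonyl)methyl member and C2 with a charge of -0.01 e at the transition state of the acetyl(methyl)amino member. As for the position on the path, the transition state is early in both members.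

At the end of the step, the reaction energy in electronic energy between the separate, relaxed molecules of the two sides at ωB97M-V/def2-TZVP//B3LYP-D3(BJ)/def2-SVP in the gas phase for the acetyl(methyl)amino member, -75.3 kcal/mol, is lower than that for the (methoxycarbonyl)methyl member, -72.0 kcal/mol. Finally, the barrier in electronic energy above the separated molecules at B3LYP-D3(BJ)/def2-SVP in the gas phase for the (methoxycarbonyl)methyl member, 12.6 kcal/mol, is higher than that for the acetyl(methyl)amino member, 10.1 kcal/mol.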